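`CC[S@H+:1][Si-:6](c1ccncc1)c1ccncc1`

How does H1 get from S1 over to Si6 in this adduct, and how high is the climb on the way?

Start with the bonds that have to change: Si6-H1 forms and S1-H1 breaks in the reaction `CC[S@H+:1][Si-:6](c1ccncc1)c1ccncc1>>CC[S:1][SiH:6](c1ccncc1)c1ccncc1`. As drawn, from left to right, this step is a shift of a hydrogen from sulfur to silicon in the Lewis adduct of a silylene with a single thiol molecule, the second half of the insertion into the S-H bond, computed in the gas phase.

Read the left side atom by atom. S1 carries the ethyl group, H1 and Si6, and it bears the formal plus charge. Si6 carries S1 and two pyridine rings, each joined through the ring carbon opposite the nitrogen, and it bears the formal minus charge. Now read the right side. S1 carries the ethyl group and Si6, and it has lost H1. Si6 carries S1, the former H1 and the same two pyridine rings. Both formal charges are gone, so the molecule drawn on the right is neutral. The ethyl group and the two rings are drawn alike on both sides, and S1 and Si6 are joined on both sides. H1 is the atom to follow, from S1 to Si6.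

We need two conventions for what comes next. What follows is electronic energy at B3LYP-D3(BJ)/def2-SVP in the gas phase, with each barrier counted from the minimum at the reactant end of the path, wherever nothing else is named. By bond order is meant the Wiberg bond order in the IAO basis.

Now to the path itself, from the reactant end to the product end. Along the path the bonds change in one stage. Where does the transition state lie? 59% of the stretch of the path in which the bonds change lies before the transition state. There, look at H1 and its two bonds, Si6-H1 and S1-H1: at 59% of the stretch of the path in which the bonds change, the electronic energy at B3LYP-D3(BJ)/def2-SVP in the gas phase is 14.6 kcal/mol above the minimum at the reactant end of the path, with Si6-H1 at 1.68 Å (bond order 0.50), S1-H1 at 1.60 Å (0.46).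

How high is that climb? The climb comes out as a barrier of 14.6 kcal/mol in electronic energy above the minimum at the reactant end of the path at B3LYP-D3(BJ)/def2-SVP in the gas phase. Beside it stands a barrier of 17.2 kcal/mol in electronic energy above the minimum at the reactant end of the path at ωB97M-V/def2-TZVP//B3LYP-D3(BJ)/def2-SVP in the gas phase.

And how far have the forming and breaking bonds come at that saddle point? The two forming and breaking bonds have made 55% of their change in bond order at the transition state, on average: by that measure (under 40% early, over 60% late) it is central; where it lies on the way, in per cent of the stretch, is another measure.

Now take the other side of the transition state and look again at Si6-H1 and S1-H1: at 90% of the stretch of the path in which the bonds change, the electronic energy at B3LYP-D3(BJ)/def2-SVP in the gas phase is 9.8 kcal/mol above the minimum at the reactant end of the path, with Si6-H1 at 1.53 Å (bond order 0.80), S1-H1 at 1.95 Å (0.15). At 90% of that stretch the path is not yet at its end: the energy there lies 54.9 kcal/mol above the minimum at the product end of the path. As a whole, the step has a reaction energy of -45.1 kcal/mol in electronic energy between the minima at the two ends of the path at B3LYP-D3(BJ)/def2-SVP in the gas phase.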